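Let us begin with what stands on the board: `O=[C:7]=[CH2:3].C[C:2]#[C:5]c1ccco1>>C[C:2]1=[C:5](c2ccco2)[C:7](=O)[CH2:3]1`. The forecaster thought that the carbonyl carbon C7 should be the electrophilic centre of the pair. The step drawn here, read from left to right, is a [2+2] cycloaddition of a ketene with an alkyne to a cyclobutenone. Partner A is `[CH2:3]=[C:7]=O`, which bears C3 and C7, and partner B is `C[C:2]#[C:5]c1ccco1`, which bears C2 and C5.

Let us read the drawing slowly before we go on. C5 carries the furan ring and C2 the methyl group, while C3 is the methylene end and C7 holds the oxygen. C3-C2 and C7-C5 form. C3-C7 drops to a single bond and C5-C2 drops to a double bond. The drawn product carries a four-membered ring.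

Now back to the reasoning from the structures. The forecaster reasoned that the methyl group and the furan ring would raise the pi density of the alkyne. It pictured that pi bond pushing electrons into C7. C3 would then swing in to close the ring with C2. Although a ketene's methylene carbon is nucleophilic from the start, the forecaster mistakenly argued that C3 would become nucleophilic only once C7 had been attacked and electrons had shifted onto oxygen. So C7-C5 should be advanced at the saddle point, and C3-C2 should still be long. The forecaster concluded that the transition state would be central overall.

What about the height of the climb? The forecaster thought that the furan ring would help by delocalizing charge in a polarized transition state. Bending the linear alkyne and the linear ketene toward the angles of the ring would cost energy. The forecaster reasoned that joining two molecules would remove translational and rotational freedom, and that this loss would add to the free energy barrier over the electronic one.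

Here the forecast stops and we turn to the calculation. We go to the saddle point, which carries a single imaginary frequency of 299i cm-1. The path has a single stage.

We take the lengths one at a time, from the methylene end. The optimised structure has C3-C2 measuring 2.57 Å at the transition state. The forecast of 2.70 Å for C3-C2 came out 0.13 Å too long, which counts as a hit. At the C7 end we find C7-C5 measuring 1.70 Å. The forecast of 1.95 Å for C7-C5 came out 0.25 Å too long. For scale we write beside them C3-C2 measuring 1.53 Å at the product end of the path and C7-C5 measuring 1.49 Å.

Lengths alone leave us wanting a second measure. Bond orders are Wiberg bond orders in the IAO basis and charges are IAO charges, at B3LYP-D3(BJ)/def2-SVP. How far have the two forming bonds come? The board now gets a C3-C2 bond order of 0.24 at the transition state and a C7-C5 bond order of 0.62. C3-C2 stands at 24% of its change in bond order, and C7-C5 stands at 61% of its change in bond order. On average the two forming bonds stand at 43% of their change in bond order. The blind forecast that the transition state would be central holds: the saddle point is central.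

We can also animate the imaginary mode: C3-C2 makes up 51% of the stretching of the two forming bonds in the imaginary mode, and C7-C5 makes up 49% of the stretching of the two forming bonds in the imaginary mode. The drawn multiple bonds of the two partners stand at a C3-C7 bond order of 1.46 at the transition state and a C5-C2 bond order of 2.05. Between the partners, partner A has taken up 0.26 e of charge at the transition state, and partner B has given up 0.26 e of charge at the transition state.

That brings us to the energies. Barriers are counted from the separated molecules; unless something else is named they are given in free energy (harmonic, 1 M), in the gas phase, at ωB97M-V/def2-TZVP//B3LYP-D3(BJ)/def2-SVP. We split the electronic climb into its parts: the 29.9 kcal/mol of electronic energy to distort partner A, the 11.5 kcal/mol of electronic energy to distort partner B and the electronic interaction energy of -19.5 kcal/mol between them add up to the barrier of 21.9 kcal/mol in electronic energy above the separated molecules at B3LYP-D3(BJ)/def2-SVP in the gas phase. Comparing the two partners, the electronic distortion energy of partner A at B3LYP-D3(BJ)/def2-SVP in the gas phase, 29.9 kcal/mol, is larger than that of partner B, 11.5 kcal/mol. Across the whole step we write down a -25.6 kcal/mol reaction energy in free energy (harmonic, 1 M) between the separate, relaxed molecules of the two sides at ωB97M-V/def2-TZVP//B3LYP-D3(BJ)/def2-SVP in the gas phase. The climb itself comes out as a 40.7 kcal/mol barrier in free energy (harmonic, 1 M) above the separated molecules at ωB97M-V/def2-TZVP//B3LYP-D3(BJ)/def2-SVP in the gas phase. The blind forecast of 34.0 kcal/mol for the barrier in free energy (harmonic, 1 M) above the separated molecules at ωB97M-V/def2-TZVP//B3LYP-D3(BJ)/def2-SVP in the gas phase came out 6.7 kcal/mol too low.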